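`c1(nc(N2C[CH2:7][N:1]([CH2:4]C2)[C:6](=[O:5])/[C:2](=C/c2ccccc2)[F:3])nc2c1cc(c(OC)c2)OC)N`

The part that moves is the bond C6-N1, which joins the carbonyl carbon to a nitrogen of a piperazine ring in this molecule: `c1(nc(N2C[CH2:7][N:1]([CH2:4]C2)[C:6](=[O:5])/[C:2](=C/c2ccccc2)[F:3])nc2c1cc(c(OC)c2)OC)N`.

No bond forms or breaks: this is a rotation about the bond from carbon to nitrogen in a tertiary amide.

C6 also carries C2, which holds F3 and a double bond to a carbon bearing a phenyl ring, and the far nitrogen of the piperazine ring is bonded to a quinazoline.

The energies and coordinates were taken from OrbMol v2, which is a neural network potential.

The forecaster began with the nitrogen lone pair donating into the carbonyl, which gave the axis partial double-bond character and held the amide almost planar. Turning the axis swapped nearly equivalent ring methylenes, so the forecaster took the ends as almost equal in energy and the barrier as the cost of breaking that donation. A simple tertiary amide in the gas phase served as the baseline. The fluorine was thought to strengthen the donation by withdrawing electrons, while weak competition from the styryl group and crowding between the vinyl group and the ring methylene away from the oxygen were thought to pull the other way. The distant quinazoline nitrogen received little weight, and the adjustments were judged almost to cancel. At the saddle point, the forecaster pictured the nitrogen turning pyramidal as its lone pair left the carbonyl system, with the axis stretching towards a normal single bond.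

C4 and C7 trade places: C4 is on the side of O5 at the outset, C7 at the finish. The drawing makes C4 and C7 equivalent: the two ends differ only in how the rest is folded. The dihedral angle O5-C6-N1-C7 goes from about 160° through 64° at the top to about 0°. The torsion angle O5-C6-N1-C4 passes from about -5° at the outset to -62° at the top and to about -160° at the finish. At the top both groups on N1 lean toward O5, one on each face of the carbonyl plane. The total of the bond angles around N1 goes from 358° at the outset to about 335° at the top and to 357° at the finish.

What happens to the axis? C6-N1 passes from 1.35 Å at the outset to 1.43 Å at the top and to 1.36 Å at the finish. For the axis at the saddle point the forecast was 1.44 Å, 0.01 Å too long.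

The group joined through C6-C2 turns as well: the twist about C6-C2 (zero when flat) reads about 0° at the top, against about 30° at the outset and about 25° at the finish. At the top C6-C2 is 1.49 Å; it is 1.50 Å at the outset and 1.50 Å at the finish.

The potential approximates ωB97M-V with def2-TZVPD.

The energy profile comes next.

Counting starts at the starting form, in gas-phase electronic energy.

The path crosses a saddle point 17.2 kcal/mol above the start.

The path began from one starting conformer.

The end minus the start comes to 0.8 kcal/mol, and the two count as level.

Just one of the two paths over the top was computed.

For the barrier the guess came to 15.0 kcal/mol, 2.2 kcal/mol too low.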